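`Clc1ccccc1[C:7]#[N+:2][O-:6].C[C:8]#[C:3]C(F)(F)F`

Five atoms make up the ring in which the bonds change: C7, N2 and O6 from one reactant, C8 and C3 from the other. The reaction as drawn is `Clc1ccccc1[C:7]#[N+:2][O-:6].C[C:8]#[C:3]C(F)(F)F>>C[c:8]1[c:7](-c2ccccc2Cl)[n:2][o:6][c:3]1C(F)(F)F`. As drawn, from left to right, this step is a 1,3-dipolar cycloaddition of a nitrile oxide to an alkyne.

In the nitrile oxide `[O-:6][N+:2]#[C:7]c1ccccc1Cl`, C7 carries a benzene ring with a chlorine atom on the carbon next to the point of attachment. C7 is triply bonded to N2, and N2 is bonded to O6. N2 bears the formal positive charge and O6 the formal negative charge. In the alkyne `C[C:8]#[C:3]C(F)(F)F`, C8 and C3 are joined by a triple bond; C8 carries a methyl group and C3 a trifluoromethyl group. Two bonds form, C7-C8 and O6-C3. The new bond C7-C8 joins the carbon bearing the benzene ring to the carbon bearing the methyl group. The new bond O6-C3 joins the oxygen to the carbon bearing the trifluoromethyl group. In the product `C[c:8]1[c:7](-c2ccccc2Cl)[n:2][o:6][c:3]1C(F)(F)F`, the five atoms stand in one ring, with N2 between C7 and O6, and C3 between O6 and C8. Every atom of both reactants is found in the product, and each substituent stays on its carbon: the benzene ring on C7, the methyl group on C8, the trifluoromethyl group on C3.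

Here the level is B3LYP-D3(BJ)/def2-SVP in the gas phase, energies are told in electronic energy and a barrier is measured from the complex of the two partners, save where something else is named. Bond orders are Wiberg bond orders in the IAO basis. Along the path the bonds change in one stage.

The atoms to watch are C7 and C8 on one side of the ring, and O6 and C3 on the other. For these two pairs, 4% into the stretch of the path in which the bonds change, the electronic energy at B3LYP-D3(BJ)/def2-SVP in the gas phase stands at 14.2 kcal/mol above the complex of the two partners; C7-C8 is 2.54 Å long (bond order 0.07), O6-C3 is 2.43 Å long (0.07).

Where does the transition state lie? The transition state lies at 27% of the stretch of the path in which the bonds change. For C7-C8 and O6-C3, 27% into the stretch of the path in which the bonds change, the electronic energy at B3LYP-D3(BJ)/def2-SVP in the gas phase stands at 18.5 kcal/mol above the complex of the two partners; C7-C8 is 2.26 Å long (bond order 0.25), O6-C3 is 2.23 Å long (0.21).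

How high is the barrier? The calculation gives an 18.5 kcal/mol barrier above the complex of the two partners, in electronic energy at B3LYP-D3(BJ)/def2-SVP in the gas phase, and beside it stands a 19.5 kcal/mol barrier above the complex of the two partners, in electronic energy at ωB97M-V/def2-TZVP//B3LYP-D3(BJ)/def2-SVP in the gas phase.

How far have the two forming bonds come at the transition state? Early or late is judged here by the bond orders: on average the two forming bonds have come 20% of their way at the transition state (early under 40%, late over 60%), which makes it early; the place on the way, in per cent of the stretch, is a second measure.

The bonds to read again are C7-C8 and O6-C3: 97% into the stretch of the path in which the bonds change, the electronic energy at B3LYP-D3(BJ)/def2-SVP in the gas phase stands at 50.5 kcal/mol below the complex of the two partners; C7-C8 is 1.50 Å long (bond order 1.14), O6-C3 is 1.46 Å long (1.03).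

From the point at 97% of that stretch the energy has 18.9 kcal/mol yet to fall to the minimum at the product end of the path. The step as a whole shows a -69.4 kcal/mol reaction energy between the minima at the two ends of the path, in electronic energy at B3LYP-D3(BJ)/def2-SVP in the gas phase.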